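Start with what hangs on the reacting atoms in `C/[CH:2]=[S+:9]/[O-:3].C[C:8]#[C:4]Br>>C[C@H:2]1[S:9][O:3][C:4](Br)=[C:8]1C`. C2 bears a methyl group and a hydrogen, and it is double-bonded to the positively charged sulfur S9, which also holds the negatively charged oxygen O3. On the other partner a triple bond joins C8, which bears a methyl group, to C4, which bears the bromine. C2-C8 and O3-C4 are the new bonds. The product ring holds five atoms: C2, S9, O3, C4 and C8. The bromine stays on C4, the C2-S9 double bond becomes a single bond, and a double bond remains between C4 and C8.

As drawn, from left to right, this step is a 1,3-dipolar cycloaddition of a sulfine (a thiocarbonyl oxide) to an alkyne.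

The forecaster reasoned that the methyl group on C2 would help that carbon attack the alkyne. The forecaster reasoned that the bromine would polarize the triple bond toward attack at C8. The oxygen would then close onto C4. The forecaster judged sulfines moderately reactive and alkynes somewhat less reactive partners than alkenes. For the energy of the whole step, the forecaster reasoned that two new sigma bonds would replace two pi bonds. The weak sulfur-oxygen bond and the lost delocalization of the dipole were expected to count against that gain. The forecaster concluded that the gain should outweigh those costs.

How high is the climb? Unless something else is named, an energy here is an electronic energy at ωB97M-V/def2-TZVP on geometries from B3LYP-D3(BJ)/def2-SVP in the gas phase, and a barrier is counted from the separated molecules. The calculation comes to a barrier in electronic energy above the separated molecules at ωB97M-V/def2-TZVP//B3LYP-D3(BJ)/def2-SVP in the gas phase that comes to 23.9 kcal/mol. The blind forecast of 19.0 kcal/mol for the barrier in electronic energy above the separated molecules at ωB97M-V/def2-TZVP//B3LYP-D3(BJ)/def2-SVP in the gas phase lies 4.9 kcal/mol under the calculated value.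

The same saddle point carries other numbers too. With the vibrational zero point included, the step shows a barrier in electronic energy with zero-point energy above the separated molecules at ωB97M-V/def2-TZVP//B3LYP-D3(BJ)/def2-SVP in the gas phase that comes to 25.0 kcal/mol. Next in line stands a barrier in enthalpy above the separated molecules at ωB97M-V/def2-TZVP//B3LYP-D3(BJ)/def2-SVP in the gas phase that comes to 24.4 kcal/mol. Free energy brings a barrier in free energy (harmonic, 1 atm) above the separated molecules at ωB97M-V/def2-TZVP//B3LYP-D3(BJ)/def2-SVP in the gas phase that comes to 36.5 kcal/mol. The low-mode treatment leaves a barrier in free energy (low modes after Grimme, 1 atm) above the separated molecules at ωB97M-V/def2-TZVP//B3LYP-D3(BJ)/def2-SVP in the gas phase that comes to 36.8 kcal/mol. For dissolved molecules the standard state of a free energy is a fixed concentration of each species, rather than the fixed pressure used for a gas. On the molar scale the harmonic treatment yields a barrier in free energy (harmonic, 1 M) above the separated molecules at ωB97M-V/def2-TZVP//B3LYP-D3(BJ)/def2-SVP in the gas phase that comes to 34.6 kcal/mol. The low-mode version on that scale comes out as a barrier in free energy (low modes after Grimme, 1 M) above the separated molecules at ωB97M-V/def2-TZVP//B3LYP-D3(BJ)/def2-SVP in the gas phase that comes to 34.9 kcal/mol.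

Now the method. With the saddle point and the minima on both sides kept as optimised at B3LYP-D3(BJ)/def2-SVP, the barrier in electronic energy above the separated molecules in the gas phase comes to 14.2 kcal/mol at B3LYP-D3(BJ)/def2-SVP, 20.9 kcal/mol at B3LYP-D3(BJ)/def2-TZVP, 14.2 kcal/mol at PBE0-D3(BJ)/def2-SVP, 19.7 kcal/mol at ωB97X-D/def2-SVP and 23.9 kcal/mol at ωB97M-V/def2-TZVP. Taken one at a time, set against B3LYP-D3(BJ)/def2-SVP, B3LYP-D3(BJ)/def2-TZVP//B3LYP-D3(BJ)/def2-SVP raises the barrier, counted from the separated molecules, by 6.8 kcal/mol, both in electronic energy in the gas phase. Next, set against B3LYP-D3(BJ)/def2-SVP, ωB97X-D/def2-SVP//B3LYP-D3(BJ)/def2-SVP raises the barrier, counted from the separated molecules, by 5.5 kcal/mol, both in electronic energy in the gas phase. Then set against B3LYP-D3(BJ)/def2-SVP, PBE0-D3(BJ)/def2-SVP//B3LYP-D3(BJ)/def2-SVP moves the barrier, counted from the separated molecules, by 0.1 kcal/mol, which counts as about the same, both in electronic energy in the gas phase.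

Solvent comes in at this point. Going from the gas phase to a conductor-like polarizable continuum model of acetonitrile at B3LYP-D3(BJ)/def2-SVP, in electronic energy, raises the barrier, counted from the separated molecules, by 1.7 kcal/mol. Then going from the gas phase to the SMD (solvation model based on density) continuum model of acetonitrile at B3LYP-D3(BJ)/def2-SVP, in electronic energy, raises the barrier, counted from the separated molecules, by 1.1 kcal/mol. In the same way, going from the gas phase to the SMD (solvation model based on density) continuum model of toluene at B3LYP-D3(BJ)/def2-SVP, in electronic energy, moves the barrier, counted from the separated molecules, by 1.0 kcal/mol, which counts as about the same.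

That leaves the product. The step ends with a -54.3 kcal/mol reaction energy in electronic energy between the separate, relaxed molecules of the two sides at ωB97M-V/def2-TZVP//B3LYP-D3(BJ)/def2-SVP in the gas phase. The path shows a -51.6 kcal/mol reaction energy in electronic energy between the minima at the two ends of the path at ωB97M-V/def2-TZVP//B3LYP-D3(BJ)/def2-SVP in the gas phase. The same path carries a -61.2 kcal/mol reaction energy in electronic energy between the minima at the two ends of the path at B3LYP-D3(BJ)/def2-SVP in the gas phase. The blind forecast of -35.0 kcal/mol for the reaction energy in electronic energy between the separate, relaxed molecules of the two sides at ωB97M-V/def2-TZVP//B3LYP-D3(BJ)/def2-SVP in the gas phase lies 19.3 kcal/mol over the calculated value.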